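`C[B-:1](C)([CH2:4][CH:5]=[CH2:6])[NH+:7]=[CH2:2]`

C6-C2 has to be made and C4-B1 has to be broken in `C[B-:1](C)([CH2:4][CH:5]=[CH2:6])[NH+:7]=[CH2:2]>>C[B:1](C)[NH:7][CH2:2][CH2:6][CH:5]=[CH2:4]`. The step drawn here, read from left to right, is a transfer of the allyl group from boron to the imine carbon within the adduct of an allylborane with an imine, over a ring of six, giving an aminoborane.

What does the reactant hold? B1 carries a formal negative charge and four substituents: two methyl groups, N7, and the allyl group through its methylene carbon C4. N7 carries a formal positive charge and one hydrogen, and its double bond runs to C2, a methylene end. In the allyl group, the double bond joins C5 to the terminal carbon C6.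

What happens to the double bonds? C6-C5 drops to a single bond, C5-C4 rises to a double bond, and N7-C2 drops to a single bond.

What does the product hold? It bears no formal charge. B1 has three substituents: two methyl groups and N7. N7 keeps its hydrogen and links B1 to C2, and the chain runs on through C6 and C5 to the terminal carbon C4.

The structures are the gas-phase ones throughout, and a solvent model is laid on them in single-point calculations; the zero of every barrier is the reactant at its lowest located minimum; the barriers told here are electronic energies, all at B3LYP-D3(BJ)/def2-SVP. This step's barrier stands at 9.3 kcal/mol in the gas phase and at 11.1 kcal/mol in a conductor-like polarizable continuum model of acetonitrile, and the shift is +1.8 kcal/mol. With 81 steps of this class counted, the shifts centre on a median of +2.1 kcal/mol, with eight of ten inside +0.9 kcal/mol to +3.2 kcal/mol; this step, itself counted, lies within that span. Should a further step of the class come up, the barrier in the gas phase plus 2.1 kcal/mol serves as the estimate of the one in the conductor-like model of acetonitrile, plus or minus 1.2 kcal/mol (so far does the span reach from its median); the margin speaks of the shift alone and leaves open whether the continuum model is right; more than half of the median shift is margin here (1.2 kcal/mol of 2.1 kcal/mol): the direction carries to a further step, the size much less so. With this step's own numbers the rule reads 9.3 kcal/mol plus 2.1 kcal/mol, or 11.4 kcal/mol, beside 11.1 kcal/mol computed in the conductor-like model of acetonitrile, so that 0.3 kcal/mol lies between the two, inside the margin; without the 2.1 kcal/mol of the rule the gap is 1.8 kcal/mol. This step's numbers are for its boat transition state.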